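`C[C@:1]1(c2ccncc2)[CH:7]=[CH:5][CH2:9][S:4]1(=O)=O>>C/[C:1](c1ccncc1)=[CH:7]\[CH:5]=[CH2:9].O=[S:4]=O`

`COc1ccc([C@:1]2(C)[CH:7]=[CH:5][CH2:9][S:4]2(=O)=O)cc1>>COc1ccc(/[C:1](C)=[CH:7]/[CH:5]=[CH2:9])cc1.O=[S:4]=O`

As drawn, from left to right, either reaction is a cheletropic loss of sulfur dioxide from a 3-sulfolene to a diene.

The single change between the two structures is the aryl group on C1. The 4-pyridyl member carries a pyridine ring joined through the carbon opposite its ring nitrogen, and the 4-methoxyphenyl member carries a benzene ring with a methoxy group opposite the point of attachment. This aryl group is bonded directly to C1, an atom whose bond to S4 breaks in the reaction; the ring nitrogen of the 4-pyridyl member and the methoxy group of the 4-methoxyphenyl member stand further off, at the far end of the aryl ring. All the rest is common to both molecules. Each reactant is a five-membered ring of C1, C7, C5, C9 and S4. C1 bears a methyl group and the aryl group besides its two ring bonds, C7 and C5 share the ring double bond, C9 is a methylene carbon, and S4 carries two oxygen atoms. Two bonds break, C1-S4 and C9-S4, and no new bond joins atoms that were apart. C1-C7 rises to a double bond, C5-C9 rises to a double bond, and C7-C5 drops to a single bond. The products are sulfur dioxide, which holds S4 and its two oxygen atoms, and an open-chain diene running through C1, C7, C5 and C9, with the methyl and aryl groups on C1.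

Which barrier is the lower is said only for gaps over 1.0 kcal/mol; the barriers are given at B3LYP-D3(BJ)/def2-SVP, in the gas phase, all of them; for either member a barrier is the height above the reactant at its lowest located minimum; no structure is optimised anew for the other kind of energy: geometries and harmonic frequencies are those of B3LYP-D3(BJ)/def2-SVP; the free energies are for 298.15 K, each molecule taken as an ideal gas at 1 atm.

In electronic energy the calculation gives 18.1 kcal/mol for the 4-pyridyl member and 17.2 kcal/mol for the 4-methoxyphenyl member, a gap of 0.9 kcal/mol: too close to call.

In free energy, the 4-pyridyl member has a barrier of 15.5 kcal/mol and the 4-methoxyphenyl member one of 14.4 kcal/mol; between the two lies a gap of 1.1 kcal/mol, the 4-methoxyphenyl member being the lower.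

Between electronic energy and free energy the two barriers move by -2.6 kcal/mol (the 4-pyridyl member) and -2.8 kcal/mol (the 4-methoxyphenyl member); with its sign, as the 4-methoxyphenyl member's barrier less the 4-pyridyl member's, the gap reads -0.9 kcal/mol and then -1.1 kcal/mol: a move of 0.2 kcal/mol.

Across 397 counted pairs of 293 reactions in this class, the sizes of the moves have these medians: 2.5 kcal/mol for a barrier, 0.4 kcal/mol for a gap; for eight of ten gaps the move is 1.2 kcal/mol or less; among the 225 pairs with a called gap in electronic energy the order is the same in free energy for 179, the other way round for none and too close to call for 46; this pair is among those counted.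

If a further pair of this class is in question, take the gap in electronic energy as the estimate of the gap in free energy, usually to within 1.2 kcal/mol; the barriers themselves move at least twice as far: 2.5 kcal/mol in the median against 0.4 kcal/mol; how true the harmonic treatment is lies outside these numbers.

Worked on this pair: a move of 0.2 kcal/mol, within the allowance of 1.2 kcal/mol; too close to call in electronic energy, the pair's order is called in free energy: the 4-methoxyphenyl member has the lower barrier.

How often such an estimate holds was counted on some computed cases of the class; for further cases it may hold less often.

On the same geometries the more reliable ωB97M-V/def2-TZVP gives electronic barriers of 32.6 kcal/mol for the 4-pyridyl member and 31.8 kcal/mol for the 4-methoxyphenyl member.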